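Which bonds change in `C/[C:6](c1ccc(Br)cc1)=[S+:9]\[O-:3].C[C:5]#[C:2]Br>>C[C@:6]1(c2ccc(Br)cc2)[S:9][O:3][C:2](Br)=[C:5]1C`, and what does each reacting atom carry at the end?

Two bonds have to be made, C6-C5 and O3-C2, and none of the drawn bonds has to be broken outright. As drawn, from left to right, this step is a 1,3-dipolar cycloaddition of a sulfine (a thiocarbonyl oxide) to an alkyne.

Take the sulfine `C/[C:6](c1ccc(Br)cc1)=[S+:9]\[O-:3]`. Its carbon C6 carries a methyl group and a phenyl ring with bromine at the ring position opposite C6. C6 is double-bonded to S9, and S9 carries O3 by a single bond. The formal charges stand on the sulfur and the oxygen: plus on S9, minus on O3. Three atoms in a row, C6, S9 and O3, are the part of this molecule that reacts; the methyl group and the aryl ring stay on C6 throughout.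

The alkyne `C[C:5]#[C:2]Br` has two reacting atoms, C5 and C2, joined by a triple bond. C5 carries a methyl group and C2 carries a bromine atom.

The labels show how the ends pair up. The carbon end of the sulfine, C6, binds C5, the alkyne carbon with the methyl group, and the new bond C6-C5 forms. The oxygen end, O3, binds C2, the alkyne carbon with the bromine, and the new bond O3-C2 forms. In the same step, C6-S9 drops to a single bond, and C5-C2 drops to a double bond. S9 and O3 stay bonded to each other.

The product `C[C:5]1=[C:2](Br)[O:3][S:9][C@:6]1(C)c1ccc(Br)cc1` has a new ring through C6, C5, C2, O3 and S9, and the formal charges are gone as drawn. C6 now bears four single-bonded neighbours, the methyl group, the aryl ring, S9 and C5, and it is a stereocentre, drawn as one configuration. C5 keeps its methyl group, C2 keeps its bromine beside the new oxygen, and S9 has two ring neighbours, C6 and O3.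

Counted from the separated molecules; in this class two molecules meet at the saddle point; all at B3LYP-D3(BJ)/def2-SVP, geometries and harmonic frequencies too, as ideal gases at 298.15 K and 1 atm each. A Gibbs free energy of activation adds to the electronic barrier the changes in zero-point energy, thermal enthalpy and, times minus the temperature, entropy. 13.9 kcal/mol in electronic energy, 27.6 kcal/mol in free energy: a correction of +13.7 kcal/mol. The entropy term alone comes to +13.3 kcal/mol: at the saddle point two molecules move as one unit, and free motion has turned into vibration. 615 reactions counted for the class: a median correction of +13.8 kcal/mol, four in five between +12.6 kcal/mol and +15.3 kcal/mol; here it lies inside that range. Adding 13.8 kcal/mol to the electronic barrier of each of these reactions gave the one in free energy to within 1.5 kcal/mol in at least four cases in five: the margin to keep. Here: 13.9 kcal/mol plus 13.8 kcal/mol makes 27.7 kcal/mol, against 27.6 kcal/mol computed: 0.1 kcal/mol apart, inside the margin. A basis as small as def2-SVP describes oxidised sulfur poorly. B3LYP-D3(BJ)/def2-SVP puts this step's electronic barrier too low: on the same geometries ωB97M-V/def2-TZVP gives 23.4 kcal/mol.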